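Student: What happens when this charged three-atom chain meets a hydrogen molecule, and how high is the climb?

Tutor: Let us begin with what a forecaster thought who saw only the drawn structures. To the forecaster the chain looked like a high-energy species with separated formal charges. It reasoned that the product, a neutral molecule, should lie much lower in energy. The forecaster argued that a strongly energy-releasing step should have an early transition state. It expected the bond within the hydrogen molecule to be only a little stretched there, and it expected the new bonds to carbon to be still long. The forecaster pictured the negatively charged carbon as the nucleophile that would engage its hydrogen strongly. It also reasoned that an addition across the two ends of the chain should avoid the penalty of adding hydrogen to a plain double bond, and it guessed a middling barrier.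

Now to the structures themselves, and then to the calculation. To fix the names, partner A is `[CH-:6]=[N+:2]=[C:5](O)O`, which bears N2, C5 and C6, and partner B is `[H][H]`, which bears Ha and Hb. As drawn, C6 bears the negative formal charge, N2 the positive one, and C5 carries the two hydroxyl groups. C6-Hb forms, C5-Ha forms, and Hb-Ha breaks.

Where do the atoms stand at the saddle point? Take the hydrogen molecule itself. The path begins with an Hb-Ha distance of 0.77 Å at the reactant end of the path, and the optimised saddle point has an Hb-Ha distance of 0.89 Å at the transition state. On this length, the forecast of 0.92 Å for Hb-Ha came out 0.03 Å too long, which counts as a hit. Next comes the contact at the charged carbon, for which the optimised geometry shows a C6-Hb distance of 1.67 Å. The forecast of 1.45 Å for C6-Hb came out 0.22 Å too short. At the other end of the chain, C5-Ha at the transition state, 1.92 Å, is longer than C6-Hb, 1.67 Å.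

How far have the bonds come? A word on terms: by bond order is meant the Wiberg bond order in the IAO basis, by charge the IAO charge, at B3LYP-D3(BJ)/def2-SVP. Bond by bond, C6-Hb stands at 29% of its change in bond order at the transition state, and C5-Ha stands at 19% of its change in bond order. For the bond that breaks, Hb-Ha stands at 30% of its change in bond order. Over the whole set, on average the three forming and breaking bonds stand at 26% of their change in bond order. As for the place of the saddle point on the path, the blind forecast that the transition state would be early holds: the transition state is early.

Now the energies need a convention: the level is ωB97M-V/def2-TZVP//B3LYP-D3(BJ)/def2-SVP in the gas phase and the energies are given in electronic energy, unless something else is named; a barrier is counted from the complex of the two partners. Between its two ends the step shows a reaction energy of -67.0 kcal/mol in electronic energy between the minima at the two ends of the path at ωB97M-V/def2-TZVP//B3LYP-D3(BJ)/def2-SVP in the gas phase. You asked about the climb. The calculation finds a barrier in electronic energy above the complex of the two partners at ωB97M-V/def2-TZVP//B3LYP-D3(BJ)/def2-SVP in the gas phase that comes to 11.2 kcal/mol. Set against that number, the blind forecast of 28.0 kcal/mol for the barrier in electronic energy above the complex of the two partners at ωB97M-V/def2-TZVP//B3LYP-D3(BJ)/def2-SVP in the gas phase came out 16.8 kcal/mol too high.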